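Groups first, in `C[S@@:7]([C@@H:8](C#N)[CH3:2])=[O:5]>>N#C[CH:8]=[CH2:2].C[S:7][OH:5]`. S7 is the sulfoxide sulfur: it carries a methyl group, O5 on a double bond, and C8. C8 next door carries the cyano group, one hydrogen, S7 and C2. C2 is a methyl carbon, and H2 is one of its three hydrogens. Both S7 and C8 are drawn with defined stereochemistry. The step drawn here, read from left to right, is a sulfoxide syn elimination.

One molecule stands on the left and two on the right. Five atoms are involved: H2, C2, C8, S7 and O5. Walking through the bonds of the reactant, the chain runs O5, S7, C8, C2, H2, with both ends of it on the same molecule. Everything else stays on the atom that held it: the methyl group on S7, the cyano group and the hydrogen on C8, the two remaining hydrogens on C2.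

Hydrogen H2 changes partner, from carbon to oxygen: H2-C2 breaks and H2-O5 forms. At the saddle point the reacting atoms form a ring of five atoms, closed by H2 between C2 and O5. The carbon skeleton parts from sulfur: C8-S7 breaks. C2-C8 rises to a double bond, and that fragment is `N#C[CH:8]=[CH2:2]`, an alkene with the cyano group and one hydrogen on C8 and two hydrogens on C2. S7-O5 drops to a single bond, and that fragment is `C[S:7][OH:5]`, where S7 bears the methyl group and O5, and O5 bears the former H2. Both stereocentres of the reactant are gone from the drawn products.

In this class one molecule passes through the saddle point; level, geometries and harmonic frequencies: B3LYP-D3(BJ)/def2-SVP; an ideal gas, 298.15 K, 1 atm; barriers count from the reactant at its lowest located minimum. The Gibbs free energy of activation is the electronic barrier plus the changes in zero-point energy and thermal enthalpy, plus the entropy term, which is minus the temperature times the change in entropy. 19.3 kcal/mol in electronic energy, 15.5 kcal/mol in free energy: a correction of -3.8 kcal/mol. 66 reactions counted for the class: a median correction of -4.0 kcal/mol, four in five between -4.8 kcal/mol and -3.1 kcal/mol; here it lies inside that range. What to try on a further reaction of the class: take off 4.0 kcal/mol, allow a margin of 0.9 kcal/mol; at least four cases in five stayed inside that. 19.3 kcal/mol less 4.0 kcal/mol leaves 15.3 kcal/mol; computed: 15.5 kcal/mol; the gap, 0.2 kcal/mol, lies inside the margin.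

How often such an estimate holds was counted on some computed cases of the class; for further cases it may hold less often.

This step's electronic barrier is better taken from ωB97M-V/def2-TZVP, which on the same geometries gives 33.3 kcal/mol.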